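The bonds to be made and broken can be read from the labelled reaction `CO/[C:7]([CH:2]=[CH2:4])=[CH:5]\CCC/[CH:6]=[CH:1]/C(F)(F)F>>CO[C:7]1=[CH:2][CH2:4][C@H:1](C(F)(F)F)[C@H:6]2CCC[C@H:5]12`. As drawn, from left to right, this step is an intramolecular Diels-Alder reaction. C4-C1 and C5-C6 are the new bonds on the product side, and neither has a counterpart on the reactant side. No pair of atoms loses its bond outright: C4-C2, C7-C5 and C1-C6 each drop to a single bond, and C2-C7 rises to a double bond.

The reactant is a single open-chain molecule with two unsaturated parts. One is a diene that runs from the methylene end C4 through C2 and C7 to C5, with its double bonds at C4-C2 and C7-C5. The other is the alkene C1-C6. A chain of three methylene groups links C5 to C6, which makes the new bond C5-C6 a closure within one molecule. A methoxy group stands on C7, and a trifluoromethyl group stands on C1. As drawn, the methoxy oxygen and the chain lie on the same side of C7-C5, while the trifluoromethyl group and the chain lie on opposite sides of C1-C6.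

The product is a single bicyclic molecule, a six-membered ring fused to a five-membered ring. The larger ring runs through C7, C2, C4, C1, C6 and C5, and the fusion bond is C5-C6. C1, C5 and C6 are drawn as stereocentres in the product, each with a defined configuration.

A single level serves throughout, B3LYP-D3(BJ)/def2-SVP in the gas phase, for geometries and harmonic frequencies too; throughout this class one molecule becomes another; for both reaction energies the reactant side's energy is taken off the product side's: a difference between the reactant and the product, each at its lowest located minimum. The electronic reaction energy of this step, -39.3 kcal/mol, becomes -35.1 kcal/mol with zero-point energy: the correction amounts to +4.2 kcal/mol. Every vibration keeps some energy even at absolute zero, its zero-point energy; as many molecules leave as entered, and what changes is how stiff the vibrations are. Over 14,077 computed steps of every class in which one molecule becomes another (up to 26 non-hydrogen atoms), around a median of 0.0 kcal/mol, four in five of the corrections lie from -0.9 kcal/mol to +1.8 kcal/mol; for any such step of a class not counted here the electronic reaction energy stands as the estimate; margin 1.8 kcal/mol. Set apart as this class, 360 counted steps show a median correction of +4.1 kcal/mol, with +3.6 kcal/mol to +4.6 kcal/mol for four in five; this step lies inside that range. For a further step of the class: add 4.1 kcal/mol to its electronic reaction energy to obtain the one with zero-point energy; margin 0.5 kcal/mol (how far that range reaches from its median); such a margin covers the correction alone and says nothing of how accurate either reaction energy is. Worked on this step, the rule by the count of molecules keeps -39.3 kcal/mol; computed: -35.1 kcal/mol; 4.2 kcal/mol apart, outside the count's margin of 1.8 kcal/mol. The class's rule on this step: -39.3 kcal/mol plus 4.1 kcal/mol gives -35.2 kcal/mol, 0.1 kcal/mol from the computed -35.1 kcal/mol, inside the class's margin of 0.5 kcal/mol; on this step the class's rule is the closer of the two.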